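`C[N:8]([C:1](c1cccnc1)=[O:7])[Si:3](C)(C)C`

You asked: what does putting an ethyl group on C1 in place of a 3-pyridyl ring do to the shift of a silyl group from nitrogen to oxygen?

Let us begin with what is drawn. In `C[N:8]([C:1](c1cccnc1)=[O:7])[Si:3](C)(C)C>>C/[N:8]=[C:1](\c1cccnc1)[O:7][Si:3](C)(C)C` the trimethylsilyl group sits on N8, which also carries a methyl group and is bonded to C1. C1 holds the carbonyl oxygen O7 and the 3-pyridyl ring. The second member, `CC[C:1](=[O:7])[N:8](C)[Si:3](C)(C)C>>CC/[C:1]([O:7][Si:3](C)(C)C)=[N:8]\C`, has the same arrangement on N8, and its C1 carries an ethyl group. In both, Si3-O7 forms and Si3-N8 breaks, while N8-C1 rises to a double bond and C1-O7 drops to a single bond. The varied group therefore stands directly on a reacting atom, C1, and that atom is joined to both N8 and O7. Neither silicon bond touches C1.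

From these structures alone, what might one reckon? The forecaster pictured silicon bridging N8 and O7 in the transition state, with negative charge spread over N8, C1 and O7. It reasoned, mistakenly, that the 3-pyridyl ring should accept part of that charge; such a charge sits mainly on N8 and O7 and cannot spread by conjugation into a ring on the middle atom, C1. The forecaster expected this ring to twist out of the amide plane in the reactant, and it thought that reactant would be less comfortable for it. The forecaster thought the ethyl group would offer no way to spread the charge. The forecaster concluded that the 3-pyridyl member would have the lower barrier, and it guessed a figure for the gap.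

The level is ωB97M-V/def2-TZVP//B3LYP-D3(BJ)/def2-SVP in the gas phase and the energies are given in electronic energy, unless something else is named; a barrier is counted from the reactant at its lowest located minimum. The blind forecast that the 3-pyridyl member would have the lower barrier holds: the barrier in electronic energy above the reactant at its lowest located minimum at ωB97M-V/def2-TZVP//B3LYP-D3(BJ)/def2-SVP in the gas phase for the 3-pyridyl member, 15.0 kcal/mol, is lower than that for the ethyl member, 16.2 kcal/mol. As for the size of the gap, the blind forecast of 1.5 kcal/mol for the gap by which the 3-pyridyl member would lie below the other, both barriers taken in electronic energy above the reactant at its lowest located minimum at ωB97M-V/def2-TZVP//B3LYP-D3(BJ)/def2-SVP in the gas phase, came out 0.3 kcal/mol too large, which counts as a hit. In the calculation, the barrier in electronic energy above the reactant at its lowest located minimum at ωB97M-V/def2-TZVP//B3LYP-D3(BJ)/def2-SVP in the gas phase of the ethyl member lies 1.2 kcal/mol above that of the 3-pyridyl member.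

Now look inside the two transition states. The bonds to ask about are Si3-O7, on the oxygen attached to C1, and then Si3-N8, on the nitrogen attached to C1. One definition is needed here: by bond order is meant the Wiberg bond order in the IAO basis, at B3LYP-D3(BJ)/def2-SVP. The two members are about the same in the Si3-O7 distance, the Si3-N8 distance, the share of its change in bond order that Si3-O7 has made and the share of its change in bond order that Si3-N8 has made, all at the transition state. On the position of the saddle point along the path, the transition state is central in both members.

The step ends at `C/[N:8]=[C:1](/[O:7][Si:3](C)(C)C)c1cccnc1` for the 3-pyridyl member and at `CC/[C:1](=[N:8]\C)[O:7][Si:3](C)(C)C` for the ethyl member, with the silyl group now on O7. Comparing the two ends of the step, the reaction energy in electronic energy between the separate, relaxed molecules of the two sides at ωB97M-V/def2-TZVP//B3LYP-D3(BJ)/def2-SVP in the gas phase for the 3-pyridyl member, 1.8 kcal/mol, is lower than that for the ethyl member, 3.3 kcal/mol.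

Finally, for the barriers once more, the barrier in electronic energy above the reactant at its lowest located minimum at B3LYP-D3(BJ)/def2-SVP in the gas phase for the ethyl member, 18.3 kcal/mol, is higher than that for the 3-pyridyl member, 16.8 kcal/mol.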